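Start with what sits around the reacting atoms in the step as drawn: `CC(=O)N(C)[C:2](=[CH2:3])[N-:7][N+:8]#[C:6]c1ccccc1>>CC(=O)N(C)[C:2]1=[N:7][N:8]=[C:6](c2ccccc2)[CH2:3]1`. The step drawn here, read from left to right, is a 1,5-electrocyclisation of an N-vinyl nitrile imine.

C2 is the inner carbon of the alkene. It carries three things: the methylene carbon C3 through a double bond, the negatively charged N7 through a single bond, and an amide nitrogen. That amide nitrogen lies outside the reacting atoms and bears a methyl group and an acetyl group. C3 is a methylene end with two hydrogens and no other substituent. N7 is joined to N8, which is drawn with the positive charge and a triple bond to C6. C6 closes the chain and bears a phenyl group directly. Counting along the chain from C3 through C2, N7 and N8 to C6 gives five atoms, and its two ends, C3 and C6, are the atoms that meet.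

C6-C3 forms, and it is the one new bond between atoms that stand apart in the reactant. N7-C2 rises to a double bond. C2-C3 drops to a single bond. C6-N8 is drawn triple in the reactant and double in the product.

The product carries a five-membered ring with two neighbouring nitrogen atoms and two carbon-nitrogen double bonds, and it is drawn with no formal charge on any atom. C3 is now a ring methylene between C2 and C6, C2 bears the amide nitrogen, and C6 bears the phenyl group.

Electronic energies in the gas phase, barriers from the reactant at its lowest located minimum; both levels on geometries from B3LYP-D3(BJ)/def2-SVP. This step's barrier is 15.8 kcal/mol at B3LYP/def2-SVP and 16.9 kcal/mol at B3LYP-D3(BJ)/def2-SVP: it moves by +1.1 kcal/mol. Of its class 52 steps are computed alike: for them that move has a median of -1.8 kcal/mol, and eight of ten lie between -2.0 kcal/mol and -1.2 kcal/mol: this step lies over the upper end of that span. For a next step of this class computed alike: add the class's median to the barrier at B3LYP/def2-SVP and allow for 0.6 kcal/mol: in eight of ten or more of these steps the sum lay that near the barrier at B3LYP-D3(BJ)/def2-SVP. This step's own sum, 14.0 kcal/mol, misses its barrier at B3LYP-D3(BJ)/def2-SVP by 2.9 kcal/mol: more than the allowance; taken as it is, the barrier at B3LYP/def2-SVP misses that at B3LYP-D3(BJ)/def2-SVP by 1.1 kcal/mol; this step is itself among the 52 steps counted.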